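`C=C/[CH:8]=[C:2](CC)\[CH:4]=[CH:6]/[CH3:1]>>C=C[CH2:8]/[C:2](CC)=[CH:4]\[CH:6]=[CH2:1]`

`C=C/[CH:8]=[C:2](OC)\[CH:4]=[CH:6]/[CH3:1]>>C=C[CH2:8]/[C:2](OC)=[CH:4]\[CH:6]=[CH2:1]`

The two reactions drawn here belong to one class: read from left to right, each is a [1,5]-sigmatropic hydrogen shift.

The ethyl member carries an ethyl group on C2 where the methoxy member carries a methoxy group, bound through its oxygen; that is the single change between the two drawings. Each reactant is an open chain of seven carbons with three double bonds, and the chain ends at C1 in a methyl group. In both reactions H1 passes from that methyl carbon to C8, four bonds along the chain: H1-C1 breaks and H1-C8 forms. C2-C8 drops to a single bond and C6-C4 drops to a single bond. C4-C2 rises to a double bond and C1-C6 rises to a double bond. The changed group sits on C2, next to C8, the carbon that takes up H1. Each product has a methylene end at C1, and C8 is now a methylene carbon standing between C2 and a vinyl group.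

The barriers are told at B3LYP-D3(BJ)/def2-SVP, in the gas phase, all of them; which barrier is the lower is said only for gaps over 1.0 kcal/mol; the zero of both barriers is the reactant at its lowest located minimum; the geometries come from B3LYP-D3(BJ)/def2-SVP for both kinds of energy, the harmonic frequencies from the same level; for the free energies every molecule counts as an ideal gas at 1 atm and 298.15 K.

The ethyl member's barrier stands at 37.6 kcal/mol and the methoxy member's at 39.5 kcal/mol in electronic energy; between the two lies a gap of 1.9 kcal/mol, the ethyl member being the lower.

For the ethyl member the barrier in free energy is 35.4 kcal/mol, for the methoxy member it is 38.2 kcal/mol, a gap of 2.8 kcal/mol with the ethyl member as the lower.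

The barriers move by -2.2 kcal/mol for the ethyl member and by -1.3 kcal/mol for the methoxy member between electronic energy and free energy; the methoxy member's barrier less the ethyl member's makes a gap of +1.9 kcal/mol before the change and of +2.8 kcal/mol after, a move of 0.9 kcal/mol.

Among 146 counted pairs that 105 reactions of the class form, by size, the median move is 1.7 kcal/mol for a barrier and 0.3 kcal/mol for a gap, and eight gaps of ten move by 0.8 kcal/mol or less; 58 of the pairs have a gap that is called in electronic energy: in free energy the order is kept in 53 of these, turned round in none and too close to call in 5; the count holds this pair too.

With a further pair of the class in view, take the gap in electronic energy as the estimate of the gap in free energy, usually to within 0.8 kcal/mol; the barriers themselves move at least twice as far: 1.7 kcal/mol in the median against 0.3 kcal/mol; what is counted is how the change of the kind of energy carries through a pair, not the error of the harmonic treatment.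

For this pair the gap's move is 0.9 kcal/mol: beyond the 0.8 kcal/mol of eight in ten; the ethyl member has the lower barrier in electronic energy and in free energy alike: the order holds.

How often such an estimate holds was counted on some computed cases of the class; for further cases it may hold less often.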